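`Fc1ccccc1[C:8]#[N+:7][S-:9].C[C:6]#[C:4]C(F)(F)F>>C[c:6]1[c:8](-c2ccccc2F)[n:7][s:9][c:4]1C(F)(F)F`

`Fc1ccccc1[C:8]#[N+:7][S-:9].C[C:6]#[C:4]Br>>C[c:6]1[c:8](-c2ccccc2F)[n:7][s:9][c:4]1Br`

As drawn, from left to right, either reaction is a 1,3-dipolar cycloaddition of a nitrile sulfide to an alkyne.

A single group separates the two drawings: on C4, the trifluoromethyl member carries a trifluoromethyl group and the bromo member a bromine atom. Both members start from the same nitrile sulfide, a chain of C8, N7 and S9. In it, C8 bears a phenyl ring with a fluorine atom in the ortho position, N7 carries the formal positive charge and S9 the formal negative charge. The partner in each member is an internal alkyne whose triple-bonded carbons are C6 and C4, and C6 bears a methyl group. Two bonds form in each reaction: C8-C6 joins the nitrile sulfide carbon to the methyl-bearing alkyne carbon, and S9-C4 joins the sulfur to the other alkyne carbon. As drawn, no bond breaks. C8-N7 and C6-C4 are triple bonds in the reactants and ring bonds in the products. The varied group stands directly on C4, an atom that gains a bond in the reaction. Each product is an isothiazole, a five-membered ring containing one sulfur and one nitrogen atom. Its ring runs through S9, N7, C8, C6 and C4, and S9 stays bonded to N7. The fluorophenyl ring remains on C8 and the methyl group on C6, while C4 holds the trifluoromethyl group in one product and the bromine atom in the other.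

The kind of energy and the level stay the same throughout: electronic energy, at B3LYP-D3(BJ)/def2-SVP; a barrier means, for both members, the height above the separated molecules; no structure is optimised anew in the solvent model: the geometries are the gas-phase ones; no lower barrier is named where the two lie within 1.0 kcal/mol. The trifluoromethyl member comes to a barrier of 7.2 kcal/mol in the gas phase, the bromo member to one of 10.5 kcal/mol; between the two lies a gap of 3.3 kcal/mol, the trifluoromethyl member being the lower. The trifluoromethyl member's barrier stands at 8.2 kcal/mol and the bromo member's at 11.5 kcal/mol in a conductor-like polarizable continuum model of toluene, a gap of 3.3 kcal/mol with the trifluoromethyl member as the lower. Between the gas phase and the conductor-like model of toluene the two barriers move by +1.0 kcal/mol (the trifluoromethyl member) and +1.0 kcal/mol (the bromo member); the gap, the bromo member's barrier less the trifluoromethyl member's, stays at +3.3 kcal/mol: unchanged to the tenth. Over 343 counted pairs, made of 273 reactions of this class, the sizes of the moves have these medians: 1.2 kcal/mol for a barrier, 0.1 kcal/mol for a gap; for eight of ten gaps the move is 0.3 kcal/mol or less; among the 116 pairs with a called gap in the gas phase the order is the same in the conductor-like model of toluene for 105, the other way round for none and too close to call for 11; this pair is among those counted. Where a further pair of the class comes in, take the gap in the gas phase as the estimate of the gap in the conductor-like model of toluene, usually to within 0.3 kcal/mol; the barriers themselves move at least twice as far: 1.2 kcal/mol in the median against 0.1 kcal/mol; these numbers leave aside how near the continuum model comes to the truth. This pair's gap moves by 0.0 kcal/mol, within the allowance of 0.3 kcal/mol; the trifluoromethyl member has the lower barrier in the gas phase and in the conductor-like model of toluene alike: the order holds.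

How often such an estimate holds was counted on some computed cases of the class; for further cases it may hold less often.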